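`C/[N:1]=[N+:7](\C)[N-:4]C(=O)C(F)(F)F.[CH:8]#[CH:6]>>C[N:1]1[N:7](C)[N:4](C(=O)C(F)(F)F)[CH:6]=[CH:8]1`

`C/[N:1]=[N+:7](\C)[N-:4]c1ccc(F)cc1.[CH:8]#[CH:6]>>C[N:1]1[N:7](C)[N:4](c2ccc(F)cc2)[CH:6]=[CH:8]1`

The two reactions drawn here belong to one class: read from left to right, each is a 1,3-dipolar cycloaddition of an azimine to an alkyne.

Both reactions share one alkyne and one chain of three nitrogens. The alkyne has two carbons, C6 and C8, joined by a triple bond, each with one hydrogen. The azimine runs N1, N7, N4: N1 carries a methyl group and a double bond to N7; N7 carries a second methyl group and a formal positive charge; N4 is joined to N7 by a single bond and carries a formal negative charge. In both the trifluoroacetyl member and the 4-fluorophenyl member, two new bonds form, N1-C8 and N4-C6, and no connection between atoms breaks. N1-N7 drops to a single bond, and C8-C6 drops to a double bond. The one group that changes sits on N4, a reacting atom that takes one of the new bonds. In the trifluoroacetyl member, N4 is bonded to the carbonyl carbon of that group, which also bears a trifluoromethyl group. In the 4-fluorophenyl member, N4 is bonded to a benzene ring carbon, with fluorine on the ring carbon opposite. Each product is a neutral ring of five atoms, N1, N7, N4, C6 and C8, with a methyl group on N1 and on N7, the varied group on N4, and a double bond between C6 and C8.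

Two barriers that lie 1.0 kcal/mol or less apart count as too close to call; either member's barrier starts from the separated molecules; each structure is the one optimised in the gas phase, and the solvent model is laid on it by a single point; every barrier below is an electronic energy at B3LYP-D3(BJ)/def2-SVP.

The barriers in the gas phase are 6.5 kcal/mol for the trifluoroacetyl member and 13.2 kcal/mol for the 4-fluorophenyl member: the two lie 6.7 kcal/mol apart, and the trifluoroacetyl member has the lower barrier.

For the trifluoroacetyl member the barrier in a conductor-like polarizable continuum model of toluene is 9.5 kcal/mol, for the 4-fluorophenyl member it is 14.5 kcal/mol; the trifluoroacetyl member's is the lower by 5.0 kcal/mol.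

The change from the gas phase to the conductor-like model of toluene moves the trifluoroacetyl member's barrier by +3.0 kcal/mol and the 4-fluorophenyl member's by +1.3 kcal/mol; with its sign, as the 4-fluorophenyl member's barrier less the trifluoroacetyl member's, the gap reads +6.7 kcal/mol and then +5.0 kcal/mol: a move of 1.7 kcal/mol.

Over 532 counted pairs, made of 359 reactions of this class, by size, the median move is 2.0 kcal/mol for a barrier and 0.6 kcal/mol for a gap, and eight gaps of ten move by 1.2 kcal/mol or less; where the gap is called in the gas phase, in 355 pairs, the order holds in the conductor-like model of toluene in 325, turns in 2 and is too close to call in 28; the count holds this pair too.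

For a further pair of this class, carry the gap over from the gas phase to the conductor-like model of toluene unchanged and allow 1.2 kcal/mol, which covers eight cases of ten; the barriers themselves move at least twice as far: 2.0 kcal/mol in the median against 0.6 kcal/mol; these numbers leave aside how near the continuum model comes to the truth.

With 1.7 kcal/mol, the move of this pair's gap lies beyond the 1.2 kcal/mol that eight of ten keep; the order of the two holds, with the trifluoroacetyl member the lower in the gas phase as in the conductor-like model of toluene.

How often such an estimate holds was counted on some computed cases of the class; for further cases it may hold less often.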